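`Fc1c(F)c(F)c([C:9]([CH:5]=[C:4]=[O:1])=[O:10])c(F)c1F.[CH:8]#[CH:7]`

Note to self: read the drawing before anything else. C9 is a ketone carbon: it carries O10 as its carbonyl oxygen, a pentafluorophenyl ring and C5. C5 bears one hydrogen and is double-bonded to C4, and C4 is double-bonded to O1, so C5, C4 and O1 make up a ketene unit with the acyl group right beside it. The partner is plain ethyne, with one hydrogen on each of C7 and C8 and nothing else. The whole step as drawn: `Fc1c(F)c(F)c([C:9]([CH:5]=[C:4]=[O:1])=[O:10])c(F)c1F.[CH:8]#[CH:7]>>Fc1c(F)c(F)c(-[c:9]2[cH:5][c:4](=[O:1])[cH:7][cH:8][o:10]2)c(F)c1F`.

Now walk along the atoms. Going from O10 through C9 and C5 to C4 gives a chain of four atoms, with an oxygen at one end and the ketene carbon at the other. Ethyne offers two carbons to bridge those ends. C4-C7 forms at one end of the chain and O10-C8 forms at the other, and C7 stays bonded to C8, so a ring closes. The product `[O:1]=[c:4]1[cH:7][cH:8][o:10][c:9](-c2c(F)c(F)c(F)c(F)c2F)[cH:5]1` has a six-membered ring of five carbons and one oxygen. Two bonds form and none breaks, and every atom of both partners ends up in that product. Two things stay outside the new ring: O1, drawn as a carbonyl oxygen on C4, and the pentafluorophenyl ring, still on C9, which now stands in the ring next to O10. The two hydrogens from ethyne stay on C7 and C8.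

No structure was relaxed in a solvent: each number there rests on single points at the gas-phase geometries and is set against the gas phase; energies are electronic, at B3LYP-D3(BJ)/def2-SVP, the barrier counted from the complex of the two partners; 0.5 kcal/mol or less counts as about the same. For this ring closure the calculation gives a barrier of 19.0 kcal/mol in the gas phase. In acetonitrile the conductor-like model raises the barrier by 1.5 kcal/mol and SMD raises it by 0.9 kcal/mol. In toluene the conductor-like model raises the barrier by 0.8 kcal/mol and SMD leaves it unchanged to the tenth of a kcal/mol: the second counts as about the same as in the gas phase. Of the two solvents in the conductor-like model, acetonitrile gives the higher barrier, by 0.7 kcal/mol. Charges are IAO charges. The labelled atoms are O1 and C4 of the ketene unit, C5 beside them, C9 and O10 of the ketone, and C7 and C8 of ethyne; at them O10-C8 and C4-C7 form, C9-C5 rises to a double bond, O10-C9 and C5-C4 drop to single bonds, and C8-C7 goes from triple to double. Signs aside, the labelled atoms bear 0.20 e less charge at the transition state than at the reactant end of the path. In every 100 steps computed alike whose labelled atoms bear over 0.10 e less charge, signs aside, at the transition state, acetonitrile in the conductor-like model lowers the barrier in 31, raises it in 34 and leaves it about the same in 35: this step belongs to the 34 with the higher barrier; in SMD acetonitrile raises this step's barrier.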